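`C[N:3]([CH:9]=[O:5])[Si:6](C)(C)C`

A: The two reactions differ at one position, C9: the hydrogen member carries a hydrogen there, and the methoxymethyl member carries a methoxymethyl group. The rest of the two molecules is identical, down to the methyl group on N3 and the three methyl groups on Si6. The hydrogen member runs `C[N:3]([CH:9]=[O:5])[Si:6](C)(C)C>>C/[N:3]=[CH:9]/[O:5][Si:6](C)(C)C`, and the methoxymethyl member runs `COC[C:9](=[O:5])[N:3](C)[Si:6](C)(C)C>>COC/[C:9]([O:5][Si:6](C)(C)C)=[N:3]\C`.

B: Read the step off the drawings for me. Which bonds change?

A: The silicon moves from nitrogen to oxygen. Si6-N3 breaks and Si6-O5 forms. In the same step N3-C9 rises to a double bond and C9-O5 drops to a single bond.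

B: And where does the new group stand relative to all that?

A: It stands on C9, and no bond to C9 forms or breaks. C9 is bonded to both N3 and O5, the two atoms between which Si6 moves. The group therefore sits next to both ends of the silicon shift. Its ether oxygen lies two bonds from C9.

B: That leaves several open questions. Does a group in that position alter the barrier? Does it alter how far each bond to silicon has changed at the transition state? Does it alter where the step ends?

A: Start with the barrier. All energies from here on share one convention: the level is ωB97M-V/def2-TZVP//B3LYP-D3(BJ)/def2-SVP in the gas phase and the energies are given in electronic energy, unless something else is named; a barrier is counted from the reactant at its lowest located minimum. Across the pair, the calculation has this: from the hydrogen member to the methoxymethyl member the barrier in electronic energy above the reactant at its lowest located minimum at ωB97M-V/def2-TZVP//B3LYP-D3(BJ)/def2-SVP in the gas phase goes down by 2.9 kcal/mol, from 18.8 kcal/mol to 15.9 kcal/mol.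

B: Now each transition state. The group sits beside O5 and N3 alike, and I will take the new bond to O5 and then the old bond to N3. How far has Si6-O5 come, how far has Si6-N3 gone, and what charges do Si6, N3 and O5 carry?

A: The terms are these: bond orders are Wiberg bond orders in the IAO basis and charges are IAO charges, at B3LYP-D3(BJ)/def2-SVP. Setting the two saddle points side by side, the two members are about the same in the share of its change in bond order that Si6-O5 has made, the share of its change in bond order that Si6-N3 has made, the charge on Si6, the charge on N3 and the charge on O5, all at the transition state. As for the position on the path, the transition state is central in both members.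

B: And at the far end of the step, with the silicon on oxygen?

A: For the relaxed products against the reactants, the reaction energy in electronic energy between the separate, relaxed molecules of the two sides at ωB97M-V/def2-TZVP//B3LYP-D3(BJ)/def2-SVP in the gas phase for the hydrogen member, 1.6 kcal/mol, and that for the methoxymethyl member, 2.4 kcal/mol, are about the same.

B: What about the barriers at the level used for the geometries?

A: The calculation has them as well: the barrier in electronic energy above the reactant at its lowest located minimum at B3LYP-D3(BJ)/def2-SVP in the gas phase for the methoxymethyl member, 17.9 kcal/mol, is lower than that for the hydrogen member, 21.4 kcal/mol.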